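`COC(OC)[CH2:9]/[CH:6]=[CH:3]\[CH:2]=[CH:11]/[CH:10]=[CH2:5]>>COC(OC)/[CH:9]=[CH:6]/[CH:3]=[CH:2]\[CH:11]=[CH:10]/[CH3:5]`

`NC(=O)[CH2:9]/[CH:6]=[CH:3]\[CH:2]=[CH:11]/[CH:10]=[CH2:5]>>NC(=O)/[CH:9]=[CH:6]/[CH:3]=[CH:2]\[CH:11]=[CH:10]/[CH3:5]`

Taken from left to right as drawn, the one reaction is a [1,7]-sigmatropic hydrogen shift and so is the other.

Both the dimethoxymethyl member and the carbamoyl member are built on the same open chain of seven carbons, which reads C9, C6, C3, C2, C11, C10, C5 from the substituted end. On the left-hand side of each reaction, C9 is a methylene carbon that carries H9 and stands between the group and the triene, and C5 is a bare methylene end. On the right-hand side, C9 is an alkene carbon with one hydrogen, and C5 is a methyl end that carries the former H9. The new bond is H9-C5, and H9-C9 is lost. C9-C6, C3-C2 and C11-C10 each rise to a double bond. C6-C3, C2-C11 and C10-C5 each drop to a single bond. The one group changed from member to member is the group on C9: a carbon bearing two methoxy groups in the dimethoxymethyl member, and a carbonyl carbon bearing an amino group in the carbamoyl member. On both sides the group sits directly on C9, an atom whose bonds change, at the opposite end of the chain from C5.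

Structures are not part of the comparison: reactants and products are those of B3LYP-D3(BJ)/def2-SVP, and so are the harmonic frequencies; for both members the reaction energy is taken between the reactant and the product, each at its lowest located minimum, right-hand side less left-hand side; the reaction energies compared come from the single level B3LYP-D3(BJ)/def2-SVP, for the gas phase; reaction energies are ranked with their signs, the more negative being the lower, and not ranked at 1.0 kcal/mol or less apart; the conditions behind a free energy are an ideal gas at 1 atm for each molecule, and 298.15 K.

In electronic energy the reaction energy of the dimethoxymethyl member is -1.0 kcal/mol and that of the carbamoyl member -5.1 kcal/mol, so that the carbamoyl member lies 4.1 kcal/mol lower.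

In free energy, -2.0 kcal/mol is computed as the reaction energy of the dimethoxymethyl member, -5.3 kcal/mol as that of the carbamoyl member: the carbamoyl member is lower in reaction energy by 3.3 kcal/mol.

On paper, the carbamoyl member's reaction forwards and the dimethoxymethyl member's backwards add up to an exchange, whose energy is the carbamoyl member's reaction energy less the dimethoxymethyl member's.

The dimethoxymethyl member's reaction energy shifts by -1.0 kcal/mol between electronic energy and free energy; the carbamoyl member's shifts by -0.2 kcal/mol; the difference was -4.1 kcal/mol and becomes -3.3 kcal/mol: a change of 0.8 kcal/mol.

For this class the count runs over 140 pairs, which draw on 63 reactions: by size, reaction energies shift by 0.3 kcal/mol in the median and differences change by 0.5 kcal/mol; eight in ten differences change by no more than 0.8 kcal/mol; of 90 pairs with a lower member in electronic energy, that member is still the lower in free energy in 80, the other one in none, and the call is too close in 10; this pair was itself counted.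

For one more pair from the class, take the difference in free energy to be its value in electronic energy: within 0.8 kcal/mol of that value eight times out of ten; in 80 of the 90 ranked pairs the lower member stays the same; for a single reaction energy the median shift, 0.3 kcal/mol, is not above the 0.5 kcal/mol by which a difference changes; the accuracy of the harmonic treatment is not what these counts test.

The rule, applied to this pair, misses by 0.8 kcal/mol, within the 0.8 kcal/mol allowed; and the carbamoyl member keeps the lower reaction energy from electronic energy to free energy.

How often such an estimate holds was counted on some computed cases of the class; for further cases it may hold less often.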